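Reactant end of the path, both partners as drawn, with the whole step alongside: `C[N-:5][N+:9]#[C:4]c1ccc(F)cc1.C[C:3]#[C:7]Br>>C[n:5]1[n:9][c:4](-c2ccc(F)cc2)[c:7](Br)[c:3]1C`. The step drawn here, read from left to right, is a 1,3-dipolar cycloaddition of a nitrile imine to an alkyne.

Reading the left side atom by atom. In the dipole, N5 carries a methyl group and the minus sign, and N9 stands between N5 and C4 with the plus sign. N9 is triply bonded to C4, which carries the fluorophenyl ring. In the other partner, C3 carries a methyl group, C7 carries the bromine, and C3 and C7 share a triple bond. So the two ends of the dipole are N5 and C4, and the two alkyne carbons are C3 and C7.

Now the right side. N5 is bonded to C3 and C4 is bonded to C7, and these links close a ring of five atoms: N5, N9, C4, C7, C3. Each substituent stays on its atom: methyl on N5, fluorophenyl on C4, bromine on C7, methyl on C3. Two bonds form, C4-C7 and N5-C3, and each joins one partner to the other. N9 stays bonded to N5 and to C4, and C3 stays bonded to C7, all of them ring bonds on the right.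

Conventions for the numbers: here the level is B3LYP-D3(BJ)/def2-SVP in the gas phase, energies are told in electronic energy and a barrier is measured from the complex of the two partners, save where something else is named. Also, the bond orders are of Wiberg's kind, in the IAO basis.

The open questions concern the path itself. Where on it does the transition state lie? The transition state is reached at 19% of the stretch of the path in which the bonds change. How high does the energy stand there? The calculation has a barrier that comes to 13.8 kcal/mol above the complex of the two partners, in electronic energy at B3LYP-D3(BJ)/def2-SVP in the gas phase. Right beside it stands a barrier that comes to 15.1 kcal/mol above the complex of the two partners, in electronic energy at ωB97M-V/def2-TZVP//B3LYP-D3(BJ)/def2-SVP in the gas phase.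

And how far have the two forming bonds changed at that point? At the transition state the two forming bonds stand, on average, at 15% of their change in bond order; under 40% counts as early and over 60% as late, so it is early; the per cent of the stretch measures something else, the place on the way. As for the profile, the path runs in one stage.

The atoms to watch now are C4 with C7 and N5 with C3. 26% of the way along the stretch of the path in which the bonds change, the electronic energy at B3LYP-D3(BJ)/def2-SVP in the gas phase lies 13.2 kcal/mol above the complex of the two partners; C4-C7 measures 2.28 Å (bond order 0.28), N5-C3 measures 2.40 Å (0.23).

Then C4-C7 and N5-C3 once more, at a point near the close of the stretch. 97% of the way along that stretch, the energy lies at -79.7 kcal/mol; C4-C7 measures 1.48 Å (bond order 1.21), N5-C3 measures 1.46 Å (1.15).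

From the point at 97% of that stretch the energy has 26.8 kcal/mol yet to fall to the minimum at the product end of the path. The step as a whole comes out at a -106.5 kcal/mol reaction energy between the minima at the two ends of the path, in electronic energy at B3LYP-D3(BJ)/def2-SVP in the gas phase.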